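Student: How close can a forecast made from the structures alone come to the calculated barrier and transition state of this step?

Tutor: Let us go slowly, and begin with what the forecaster could see and what it could not. It saw the structures, the bonds that change, the level and the medium, and it saw no number from the calculation. What it had in front of it was this: `C[N:2]=[N+:8]=[N-:7].COC(=O)OC[C:3]#[CH:9]>>COC(=O)OC[c:3]1[n:7][n:8][n:2](C)[cH:9]1`.

As drawn, from left to right, this step is a 1,3-dipolar cycloaddition of an azide to an alkyne.

Partner A is `C[N:2]=[N+:8]=[N-:7]`, which bears N2, N7 and N8, and partner B is `[CH:9]#[C:3]COC(=O)OC`, which bears C3 and C9.

Read the drawing atom by atom. Partner A is a chain of three nitrogens, with the methyl group on N2, N8 in the middle and N7 at the open end. In partner B, C9 is the alkyne carbon that bears hydrogen, and C3 is the alkyne carbon joined to a methylene group. That methylene group links C3 to the carbonate. N2-C9 and N7-C3 are the two new bonds. The product holds a ring of five atoms.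

Now follow the forecaster's thinking. The forecaster reasoned that neither partner carried a strongly activating group on the reacting atoms. It reasoned that the linear azide would have to bend and the alkyne would have to distort toward the ring shape before the new bonds paid back that cost. The forecaster expected a barrier above the complex of the two partners, and it guessed one figure for it.

The forecaster expected both forming bonds to be long at the transition state. It mistook N7 for the more nucleophilic end of the dipole, which in an azide is the substituted nitrogen, here N2, and it reasoned that C3 would be the more electrophilic alkyne carbon. The forecaster concluded that N7-C3 should be slightly shorter than N2-C9. The forecaster reasoned that the distances would lie roughly midway between the separated partners and the finished ring. The forecaster pictured the azide bending as well underway with the ring still open. It concluded that the transition state would be central.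

Now to the calculation, one item at a time, beginning with the two new bonds. The optimised transition state has N2-C9 measuring 2.15 Å at the transition state.

The forecast of 2.22 Å for N2-C9 came out 0.07 Å too long, which counts as a hit.

The other new bond is N7-C3 measuring 2.23 Å.

The forecast of 2.14 Å for N7-C3 came out 0.09 Å too short, which counts as a hit.

Set the two side by side: N7-C3 at the transition state, 2.23 Å, is longer than N2-C9, 2.15 Å. The forecast that N7-C3 would be the shorter bond does not hold. For scale, the finished ring has N2-C9 measuring 1.35 Å at the product end of the path and N7-C3 measuring 1.36 Å.

Lengths are one yardstick, and a second one comes next. By bond order is meant the Wiberg bond order in the IAO basis, by charge the IAO charge, at B3LYP-D3(BJ)/def2-SVP. The saddle point shows an N2-C9 bond order of 0.29 at the transition state and an N7-C3 bond order of 0.27. Inside the partners it shows an N2-N8 bond order of 1.47, an N8-N7 bond order of 2.13 and a C9-C3 bond order of 2.54. N2-C9 has made 23% of its change in bond order, and N7-C3 has made 20% of its change in bond order. On average the two forming bonds stand at 21% of their change in bond order.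

The blind forecast that the transition state would be central does not hold: the saddle point is early.

At the transition state, N2-C9 and N7-C3 are about equally far along. The path has a single stage, and along the path N2-C9 and N7-C3 change together.

That leaves the energy, and here one convention applies throughout. Unless the sentence names something else, read every energy as electronic energy at ωB97M-V/def2-TZVP on geometries from B3LYP-D3(BJ)/def2-SVP in the gas phase and every barrier as measured from the complex of the two partners.

What passes between the partners on the way up? Partner A has given up 0.03 e of charge at the transition state, and partner B has taken up 0.03 e of charge at the transition state. Which pair of frontier orbitals stands closer? The gap from the HOMO of partner A to the LUMO of partner B at B3LYP-D3(BJ)/def2-SVP, 7.3 eV, is larger than the gap from the HOMO of partner B to the LUMO of partner A at B3LYP-D3(BJ)/def2-SVP, 6.9 eV.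

Now the price of reaching the shape of the saddle point. The electronic distortion energy of partner B at B3LYP-D3(BJ)/def2-SVP in the gas phase, 7.0 kcal/mol, is smaller than that of partner A, 17.2 kcal/mol. Next comes the interaction between the distorted partners. The 17.2 kcal/mol of electronic energy to distort partner A, the 7.0 kcal/mol of electronic energy to distort partner B and the electronic interaction energy of -12.2 kcal/mol between them add up to the barrier of 12.0 kcal/mol in electronic energy above the separated molecules at B3LYP-D3(BJ)/def2-SVP in the gas phase.

The whole step comes with a reaction energy of -74.3 kcal/mol in electronic energy between the minima at the two ends of the path at ωB97M-V/def2-TZVP//B3LYP-D3(BJ)/def2-SVP in the gas phase.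

You asked about the barrier, so here is the last item. The saddle point comes with a barrier of 22.6 kcal/mol in electronic energy above the complex of the two partners at ωB97M-V/def2-TZVP//B3LYP-D3(BJ)/def2-SVP in the gas phase.

The blind forecast of 26.0 kcal/mol for the barrier in electronic energy above the complex of the two partners at ωB97M-V/def2-TZVP//B3LYP-D3(BJ)/def2-SVP in the gas phase came out 3.4 kcal/mol too high.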